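The structures are the place to begin: `C[C:1](=[CH2:3])[O:9][CH2:5][C:4]#[C:6]c1cc(F)cc(F)c1>>C[C:1]([CH2:3][C:6](c1cc(F)cc(F)c1)=[C:4]=[CH2:5])=[O:9]`. C1 bears a methyl group, the oxygen O9 and a double bond to the methylene C3. O9 links on to the methylene C5, which sits on the alkyne carbon C4, and the other alkyne carbon, C6, bears a difluorophenyl ring. C3-C6 forms and O9-C5 breaks, and the reacting atoms form a ring of six atoms at the transition state.

The step drawn here, read from left to right, is a propargyl Claisen-type [3,3]-sigmatropic rearrangement to an allene.

From these structures one would expect bond breaking and bond making to be well synchronized. The methyl group on C1 should slightly raise the electron density at C3 and help the bond-forming end. The forecaster reasoned that the aryl ring on C6 would delocalize the partly formed pi system and lower the barrier a little. The two fluorines should add a mild inductive pull in the same direction. Bending at C4 and C6 should cost a bit and offset part of that help. For the overall energy the forecaster reasoned that a carbonyl plus a carbon-carbon single bond would be a strongly favourable trade for a carbon-carbon double bond plus a carbon-oxygen single bond. Turning the alkyne into an allene should give back some of that gain. The net result should be solid but smaller than for an all-alkene analogue.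

The level is ωB97M-V/def2-TZVP//B3LYP-D3(BJ)/def2-SVP in the gas phase, the energies are given in electronic energy and a barrier is counted from the reactant at its lowest located minimum, unless something else is named. The climb to the saddle point comes out as a barrier of 32.9 kcal/mol in electronic energy above the reactant at its lowest located minimum at ωB97M-V/def2-TZVP//B3LYP-D3(BJ)/def2-SVP in the gas phase. The blind forecast of 27.0 kcal/mol for the barrier in electronic energy above the reactant at its lowest located minimum at ωB97M-V/def2-TZVP//B3LYP-D3(BJ)/def2-SVP in the gas phase turned out 5.9 kcal/mol too low.

With the zero-point term included, the calculation arrives at a barrier of 31.0 kcal/mol in electronic energy with zero-point energy above the reactant at its lowest located minimum at ωB97M-V/def2-TZVP//B3LYP-D3(BJ)/def2-SVP in the gas phase. The enthalpy of activation is the difference in enthalpy between the saddle point and the reactant, that is, the heat taken up at constant pressure on going from one to the other. Its value here is a barrier of 30.7 kcal/mol in enthalpy above the reactant at its lowest located minimum at ωB97M-V/def2-TZVP//B3LYP-D3(BJ)/def2-SVP in the gas phase. The barrier, counted from the reactant at its lowest located minimum, falls by 2.2 kcal/mol when enthalpy takes the place of electronic energy at B3LYP-D3(BJ)/def2-SVP in the gas phase. The next kind of energy brings a barrier of 33.2 kcal/mol in free energy (harmonic, 1 atm) above the reactant at its lowest located minimum at ωB97M-V/def2-TZVP//B3LYP-D3(BJ)/def2-SVP in the gas phase. A new treatment of the low modes brings a barrier of 32.1 kcal/mol in free energy (low modes after Grimme, 1 atm) above the reactant at its lowest located minimum at ωB97M-V/def2-TZVP//B3LYP-D3(BJ)/def2-SVP in the gas phase. The other standard state gives a barrier of 33.2 kcal/mol in free energy (harmonic, 1 M) above the reactant at its lowest located minimum at ωB97M-V/def2-TZVP//B3LYP-D3(BJ)/def2-SVP in the gas phase and a barrier of 32.1 kcal/mol in free energy (low modes after Grimme, 1 M) above the reactant at its lowest located minimum at ωB97M-V/def2-TZVP//B3LYP-D3(BJ)/def2-SVP in the gas phase.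

The geometries can stay while the method changes. On the geometries optimised at B3LYP-D3(BJ)/def2-SVP, the saddle point's and those of the minima on both sides, the barrier in electronic energy above the reactant at its lowest located minimum in the gas phase comes to 28.4 kcal/mol at B3LYP-D3(BJ)/def2-SVP, 25.6 kcal/mol at B3LYP-D3(BJ)/6-31G(d), 27.5 kcal/mol at B3LYP-D3(BJ)/def2-TZVP and 32.9 kcal/mol at ωB97M-V/def2-TZVP. Measured against the level of the geometries, in electronic energy in the gas phase, the change from B3LYP-D3(BJ)/def2-SVP to B3LYP-D3(BJ)/6-31G(d)//B3LYP-D3(BJ)/def2-SVP lowers the barrier, counted from the reactant at its lowest located minimum, by 2.8 kcal/mol. The remaining comparison is this one: in electronic energy in the gas phase, the change from B3LYP-D3(BJ)/def2-SVP to B3LYP-D3(BJ)/def2-TZVP//B3LYP-D3(BJ)/def2-SVP moves the barrier, counted from the reactant at its lowest located minimum, by 0.9 kcal/mol: the two values count as about the same.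

Continuum solvent enters last. In the first solvent, at B3LYP-D3(BJ)/def2-SVP, in electronic energy, a conductor-like polarizable continuum model of acetonitrile in place of the gas phase moves the barrier, counted from the reactant at its lowest located minimum, by 0.4 kcal/mol: the two values count as about the same, and at B3LYP-D3(BJ)/def2-SVP, in electronic energy, the SMD (solvation model based on density) continuum model of acetonitrile in place of the gas phase moves the barrier, counted from the reactant at its lowest located minimum, by 0.1 kcal/mol: the two values count as about the same. In the second solvent, at B3LYP-D3(BJ)/def2-SVP, in electronic energy, a conductor-like polarizable continuum model of toluene in place of the gas phase moves the barrier, counted from the reactant at its lowest located minimum, by 0.2 kcal/mol: the two values count as about the same, and at B3LYP-D3(BJ)/def2-SVP, in electronic energy, the SMD (solvation model based on density) continuum model of toluene in place of the gas phase moves the barrier, counted from the reactant at its lowest located minimum, by 0.1 kcal/mol: the two values count as about the same.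

The step has a reaction energy of -24.6 kcal/mol in electronic energy between the minima at the two ends of the path at ωB97M-V/def2-TZVP//B3LYP-D3(BJ)/def2-SVP in the gas phase. It also has a reaction energy of -25.4 kcal/mol in electronic energy between the minima at the two ends of the path at B3LYP-D3(BJ)/def2-SVP in the gas phase. Its last figure is a reaction energy of -23.9 kcal/mol in electronic energy between the reactant and the product, each at its lowest located minimum at ωB97M-V/def2-TZVP//B3LYP-D3(BJ)/def2-SVP in the gas phase. The blind forecast of -17.0 kcal/mol for the reaction energy in electronic energy between the reactant and the product, each at its lowest located minimum at ωB97M-V/def2-TZVP//B3LYP-D3(BJ)/def2-SVP in the gas phase turned out 6.9 kcal/mol too high.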